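Question: how far apart do two calculations on one set of geometries put the barrier of the step below, and what is to be allowed for on a next step of its class?

Read off the reaction as drawn, `CC(=O)[C:6]1=[CH:4][C@H:5](c2ccccc2)[N:7]=[N:8][CH2:3]1>>CC(=O)[C:6](/[CH:4]=[CH:5]/c1ccccc1)=[CH2:3].[N:7]#[N:8]`, an acetyl group sits on C6, a phenyl group and one hydrogen on C5, one hydrogen on C4, and two hydrogens on C3. As drawn, from left to right, this step is a retro-Diels-Alder loss of dinitrogen from a 3,6-dihydropyridazine to a diene.

The reactant is a single six-membered ring, and going round it the atoms run C3, C6, C4, C5, N7, N8. It holds two double bonds, one between the carbons C6 and C4 and one between the nitrogens N7 and N8. C5 is a stereocentre, bonded to the phenyl group, a hydrogen, C4 and N7. C3 is a methylene carbon between N8 and C6. The carbonyl carbon of the acetyl group is bonded directly to C6, so the ring double bond and the carbonyl group are joined through one single bond.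

Two bonds break, C5-N7 and C3-N8, and these are the only two links between the nitrogen pair and the carbon frame. No bond forms between atoms that were apart in the reactant. N7-N8 gains a third bond and departs as dinitrogen. The ring is gone, and what remains is an open chain of four carbons, C3, C6, C4, C5. In this diene C6-C3 rises to a double bond, which makes C3 a terminal methylene end on the carbon bearing the acetyl group. C5-C4 rises to a double bond, and C4-C6 drops to a single bond. C5 now bears the phenyl group and one hydrogen, with the phenyl trans to C6 across the new double bond.

Both barriers are electronic energies in the gas phase, counted from the reactant at its lowest located minimum, on geometries from B3LYP-D3(BJ)/def2-SVP. From M06-2X/def2-TZVP to ωB97M-V/def2-TZVP this step's barrier goes from 6.7 kcal/mol to 8.1 kcal/mol: by +1.4 kcal/mol. Of its class 326 steps are computed alike: for them that move has a median of +1.1 kcal/mol, and eight of ten lie between +0.9 kcal/mol and +1.5 kcal/mol: this step lies inside that span. What to allow for on a next step of this class computed alike: 0.4 kcal/mol around the barrier at M06-2X/def2-TZVP with the class's median added, as in eight of ten or more of these steps. For this step the sum is 7.8 kcal/mol and the barrier at ωB97M-V/def2-TZVP 8.1 kcal/mol: 0.3 kcal/mol apart, within the allowance.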